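The 1,3-dioxolan-2-yl member: `C[C:1]1(C)[CH:7]=[CH:8][C:2](C2OCCO2)=[CH:4][S:3]1>>C[C:1](C)=[CH:7]/[CH:8]=[C:2](/C1OCCO1)[CH:4]=[S:3]`

The ethyl member: `CC[C:2]1=[CH:4][S:3][C:1](C)(C)[CH:7]=[CH:8]1>>CC/[C:2]([CH:4]=[S:3])=[CH:8]/[CH:7]=[C:1](C)C`

The two reactions drawn here belong to one class: read from left to right, each is a six-electron ring opening of a 2H-thiopyran, in which the bond from sulfur to the saturated ring carbon breaks, to an open-chain thiocarbonyl compound with a cis middle double bond.

Same in both, and worth keeping straight: a six-membered ring of S3, C1, C7, C8, C2 and C4, with S3 bonded to C1 and C4. C1 is the saturated ring carbon and carries two methyl groups. The ring's two carbon-carbon double bonds are C7-C8 and C2-C4. In both reactions S3-C1 breaks, and no bond forms. The rest is a shift of the drawn double bonds along the chain: C1-C7 rises to a double bond, C7-C8 drops to a single bond, C8-C2 rises to a double bond, C2-C4 drops to a single bond, and S3-C4 rises to a double bond. The one change between the members is the group on C2. The 1,3-dioxolan-2-yl member has a five-membered ring with two oxygens there, attached through the carbon between them; the ethyl member has a plain two-carbon chain. C2 is no end of the breaking bond: it sits next to C4, the neighbour of S3, and both of its ring bonds change order. The group stays on C2 in each product, an open chain with S3 at one end, as a thiocarbonyl on C4, and the two methyl groups at the other, on C1.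

Electronic energy and the gas phase hold for every barrier here; no lower barrier is named where the two lie within 1.0 kcal/mol; the zero of both barriers is the reactant at its lowest located minimum; the geometries come from B3LYP-D3(BJ)/def2-SVP for both levels. At M06-2X/def2-TZVP, the 1,3-dioxolan-2-yl member has a barrier of 30.7 kcal/mol and the ethyl member one of 31.4 kcal/mol; the gap, 0.7 kcal/mol, is too close to call. At ωB97M-V/def2-TZVP the barrier is 31.6 kcal/mol for the 1,3-dioxolan-2-yl member and 32.9 kcal/mol for the ethyl member; the gap is 1.3 kcal/mol, and the lower barrier is the 1,3-dioxolan-2-yl member's. The 1,3-dioxolan-2-yl member's barrier moves by +0.9 kcal/mol from M06-2X/def2-TZVP to ωB97M-V/def2-TZVP, the ethyl member's by +1.5 kcal/mol; with its sign, as the ethyl member's barrier less the 1,3-dioxolan-2-yl member's, the gap reads +0.7 kcal/mol and then +1.3 kcal/mol: a move of 0.6 kcal/mol. Among 263 counted pairs that 242 reactions of the class form, barriers move by 1.2 kcal/mol in the median, gaps by 0.2 kcal/mol, each taken without its sign; in eight of ten pairs the gap moves by 0.4 kcal/mol at most; among the 154 pairs with a called gap at M06-2X/def2-TZVP the order is the same at ωB97M-V/def2-TZVP for 148, the other way round for none and too close to call for 6; this pair is among those counted. With a further pair of the class in view, the gap at ωB97M-V/def2-TZVP is usually found within 0.4 kcal/mol of the gap at M06-2X/def2-TZVP; a single barrier is another matter: its median move, 1.2 kcal/mol, is at least twice the gap's, 0.2 kcal/mol; what is counted is how the change of level carries through a pair, not the error of either level. Worked on this pair: a move of 0.6 kcal/mol, beyond the 0.4 kcal/mol that eight of ten keep; too close to call at M06-2X/def2-TZVP, the pair's order is called at ωB97M-V/def2-TZVP: the 1,3-dioxolan-2-yl member has the lower barrier.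

How often such an estimate holds was counted on some computed cases of the class; for further cases it may hold less often.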